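In `Cl[C:1]#[N+:6][O-:8].c1coc([CH:7]=[O:3])n1>>Cl[C:1]1=[N:6][O:8][C@H:7](c2ncco2)[O:3]1` the bonds to be made are C1-O3 and O8-C7. The step drawn here, read from left to right, is a 1,3-dipolar cycloaddition of a nitrile oxide to a carbonyl group. The nitrile oxide `[O-:8][N+:6]#[C:1]Cl` offers the chain C1, N6, O8: C1 carries a chlorine atom and a triple bond to N6, N6 bears a formal positive charge, and O8, singly bonded to N6, bears a formal negative charge. The aldehyde `[O:3]=[CH:7]c1ncco1` offers the double bond between C7 and O3. Besides O3, C7 carries a hydrogen atom and an oxazole ring, attached through the ring carbon that lies between the ring oxygen and the ring nitrogen. The product `Cl[C:1]1=[N:6][O:8][C@H:7](c2ncco2)[O:3]1` contains a ring of five atoms, in the order C1, N6, O8, C7, O3. C1-N6 drops from a triple to a double bond, and O3-C7 drops to a single bond. The formal charges on N6 and O8 are absent from the product. C7 becomes a stereocentre, drawn with one configuration, and holds hydrogen, O3, O8 and the oxazole ring. Each barrier stands above the separated molecules; a solvent model enters by single points alone, on the geometries optimised in the gas phase; barriers are told in electronic energy, at B3LYP-D3(BJ)/def2-SVP. For this step a barrier of 6.6 kcal/mol in the gas phase stands beside one of 9.3 kcal/mol in a conductor-like polarizable continuum model of acetonitrile, and the shift is +2.7 kcal/mol. Taking the 72 counted steps of the class together, a median shift of +2.8 kcal/mol is found, and a span of +2.3 kcal/mol to +3.5 kcal/mol for eight of ten; this step, itself counted, lies within that span. With a further step of the class in view, add 2.8 kcal/mol to its barrier in the gas phase to estimate the one in the conductor-like model of acetonitrile; the margin on that is 0.7 kcal/mol, the farthest that the span runs from its median; what the margin covers is the shift's spread among the counted steps, not a model's error. Carried out on this step, the rule gives 6.6 kcal/mol plus 2.8 kcal/mol, that is 9.4 kcal/mol; computed in the conductor-like model of acetonitrile, the barrier is 9.3 kcal/mol; the gap, 0.1 kcal/mol, lies inside the margin; had nothing been added, 2.7 kcal/mol would lie between the two.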